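Which number is "the barrier" of this step, when several can be quoted for one and the same saddle point?

Let us start from the structures, before any energy. The step as drawn is `C=C(c1cccc(C(F)(F)F)c1)/[CH:7]=[CH:1]\[CH:5]=[CH:2]/[CH3:3]>>C=C(c1cccc(C(F)(F)F)c1)[CH2:7]/[CH:1]=[CH:5]\[CH:2]=[CH2:3]`. On the left, C7 bears a carbon that holds a terminal methylene and a benzene ring with a trifluoromethyl group. At the other end of the chain, C3 is a methyl carbon joined to C2, and H3 is one of its hydrogens. Between these ends, C1-C7 and C2-C5 are drawn as double bonds, joined by the single bond C5-C1.

Now read across to the right. H3-C7 forms and H3-C3 breaks. C3-C2 rises to a double bond and C5-C1 rises to a double bond, while C2-C5 drops to a single bond and C1-C7 drops to a single bond.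

The step drawn here, read from left to right, is a [1,5]-sigmatropic hydrogen shift.

How high does the saddle point stand? From which point on the reactant side is it counted? How far does the number move with the level of theory, and how far with the medium?

Throughout what follows, unless something else is named, an energy here is an electronic energy at ωB97M-V/def2-TZVP on geometries from B3LYP-D3(BJ)/def2-SVP in the gas phase, and a barrier is counted from the reactant at its lowest located minimum. The step then has a 40.0 kcal/mol barrier in electronic energy above the reactant at its lowest located minimum at ωB97M-V/def2-TZVP//B3LYP-D3(BJ)/def2-SVP in the gas phase.

Following the path from the saddle point toward the reactant leads to a minimum at its end, and this minimum is a starting point of its own. The saddle point also carries a 37.9 kcal/mol barrier in electronic energy above the minimum at the reactant end of the path at ωB97M-V/def2-TZVP//B3LYP-D3(BJ)/def2-SVP in the gas phase.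

Next, keep the geometries and change the level of theory. On the geometries optimised at B3LYP-D3(BJ)/def2-SVP, the saddle point's and those of the minima on both sides, the barrier in electronic energy above the reactant at its lowest located minimum in the gas phase comes to 38.0 kcal/mol at B3LYP-D3(BJ)/def2-SVP, 39.8 kcal/mol at M06-2X/6-311+G(d,p), 40.2 kcal/mol at ωB97X-D/6-311+G(d,p) and 40.0 kcal/mol at ωB97M-V/def2-TZVP. Two of these gaps deserve a statement of their own. In electronic energy in the gas phase, the change from B3LYP-D3(BJ)/def2-SVP to M06-2X/6-311+G(d,p)//B3LYP-D3(BJ)/def2-SVP raises the barrier, counted from the reactant at its lowest located minimum, by 1.8 kcal/mol. In the same way, in electronic energy in the gas phase, the change from B3LYP-D3(BJ)/def2-SVP to ωB97X-D/6-311+G(d,p)//B3LYP-D3(BJ)/def2-SVP raises the barrier, counted from the reactant at its lowest located minimum, by 2.2 kcal/mol.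

Last comes the medium around the molecule. Going from the gas phase to a conductor-like polarizable continuum model of acetonitrile at B3LYP-D3(BJ)/def2-SVP, in electronic energy, moves the barrier, counted from the reactant at its lowest located minimum, by 0.3 kcal/mol, which counts as about the same. Likewise, going from the gas phase to the SMD (solvation model based on density) continuum model of acetonitrile at B3LYP-D3(BJ)/def2-SVP, in electronic energy, moves the barrier, counted from the reactant at its lowest located minimum, by 0.3 kcal/mol, which counts as about the same. The second solvent comes next: going from the gas phase to a conductor-like polarizable continuum model of toluene at B3LYP-D3(BJ)/def2-SVP, in electronic energy, moves the barrier, counted from the reactant at its lowest located minimum, by 0.2 kcal/mol, which counts as about the same. Finally, going from the gas phase to the SMD (solvation model based on density) continuum model of toluene at B3LYP-D3(BJ)/def2-SVP, in electronic energy, moves the barrier, counted from the reactant at its lowest located minimum, by 0.2 kcal/mol, which counts as about the same.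

What remains is where the step leads: the structure on the right, with the former H3 on C7 and the double bonds now at C3-C2 and C5-C1. The path ends with a 3.9 kcal/mol reaction energy in electronic energy between the minima at the two ends of the path at B3LYP-D3(BJ)/def2-SVP in the gas phase. The same path has a 2.5 kcal/mol reaction energy in electronic energy between the minima at the two ends of the path at ωB97M-V/def2-TZVP//B3LYP-D3(BJ)/def2-SVP in the gas phase.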